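`CC(C)(C)[C:8]1=[C:4](Cl)[CH2:3][S:7](=O)(=O)[CH2:9]1`

We begin with the reactant on the board. It is a five-membered ring with one double bond and one sulfur atom. Going round it we meet C8, C4, C3, S7 and C9, and C9 closes back onto C8. The double bond joins C8 and C4. C8 carries the tert-butyl group and C4 carries the chlorine. S7 carries two oxygens, and its two ring neighbours, C3 and C9, are methylene carbons. So each methylene carbon sits next to one substituted carbon of the double bond: C3 next to the chlorine-bearing C4, C9 next to the tert-butyl-bearing C8. The two sides of the sulfur differ, and we keep that in mind.

Written in full, with the reacting atoms labelled, the step is `CC(C)(C)[C:8]1=[C:4](Cl)[CH2:3][S:7](=O)(=O)[CH2:9]1>>CC(C)(C)[C:8]([C:4](Cl)=[CH2:3])=[CH2:9].O=[S:7]=O`. The step drawn here, read from left to right, is a cheletropic loss of sulfur dioxide from a 3-sulfolene to a diene.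

Now we compare the two sides atom by atom. On the right, S7 stands with its two oxygens as a separate molecule, `O=[S:7]=O`, and the carbons form the open chain `[CH2:3]=[C:4](Cl)[C:8](=[CH2:9])C(C)(C)C`. C3-S7 breaks and C9-S7 breaks. C3-C4 rises to a double bond, C8-C9 rises to a double bond, and C4-C8 drops to a single bond. The chlorine stays on C4 and the tert-butyl group stays on C8, so both substituents sit on the two inner carbons of the chain, with C3 and C9 as its methylene ends.

That leaves several things open, and we write them up. Where along the path does the transition state lie? How high is it? And do the two carbon-sulfur bonds change together, or one after the other?

For the numbers we now need, energies are given in electronic energy at B3LYP-D3(BJ)/def2-SVP in the gas phase, unless something else is named, and a barrier is counted from the minimum at the reactant end of the path. Also, by bond order is meant the Wiberg bond order in the IAO basis, by charge the IAO charge.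

Let us walk the path from the reactant end. Our attention goes to the sulfur and the two methylene carbons it is bonded to, and to the distance of each from it: 49% into the stretch of the path in which the bonds change, the electronic energy at B3LYP-D3(BJ)/def2-SVP in the gas phase stands at 21.8 kcal/mol above the minimum at the reactant end of the path; C3-S7 is 2.19 Å long (bond order 0.42), C9-S7 is 2.39 Å long (0.32).

Now the saddle point itself. The transition state comes at 52% of the stretch of the path in which the bonds change, and judged by how far the bond changes have come, the transition state is central. For its height the calculation gives a barrier in electronic energy above the minimum at the reactant end of the path at B3LYP-D3(BJ)/def2-SVP in the gas phase that comes to 21.9 kcal/mol. Beside it stands a barrier in electronic energy above the minimum at the reactant end of the path at ωB97M-V/def2-TZVP//B3LYP-D3(BJ)/def2-SVP in the gas phase that comes to 36.9 kcal/mol.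

What about the two carbon-sulfur bonds, then: together, or one after the other? Along the path the bonds change in one stage. Bond by bond, C9-S7 reaches half of its change at 42% of the stretch of the path in which the bonds change, and C3-S7 reaches half of its change at 54% of that stretch. At the transition state, C9-S7 is further along than C3-S7.

Beyond the saddle point we stay with the same two bonds to sulfur and the energy beside them: 98% into the stretch of the path in which the bonds change, the electronic energy at B3LYP-D3(BJ)/def2-SVP in the gas phase stands at 11.7 kcal/mol above the minimum at the reactant end of the path; C3-S7 is 2.76 Å long (bond order 0.08), C9-S7 is 2.89 Å long (0.05). At 98% of that stretch the path is not yet at its end: the energy there lies 11.1 kcal/mol above the minimum at the product end of the path. The step as a whole has a reaction energy in electronic energy between the minima at the two ends of the path at B3LYP-D3(BJ)/def2-SVP in the gas phase that comes to 0.6 kcal/mol. Oxidised sulfur needs a larger basis than def2-SVP. This step's reaction energy is better taken from ωB97M-V/def2-TZVP, which on the same geometries gives +13.9 kcal/mol.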